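At what point of its path does the saddle point of the step `C[B:1](C)[CH2:8]/[CH:4]=[CH:3]\c1cccc(F)c1>>C[B:1](C)[C@@H:3](c1cccc(F)c1)[CH:4]=[CH2:8]` lie, and where does that stand among the steps of its class?

The bonds at stake are B1-C3, which forms, and B1-C8, which breaks. The carbon chain in question runs C8, C4, C3, and boron stands on C8 on the left of the arrow and on C3 on the right. Two further bonds change in the same step: C8-C4 rises to a double bond, and C4-C3 drops to a single bond. So the carbon-carbon double bond of the chain lies between C4 and C3 in the reactant and between C8 and C4 in the product.

As drawn, from left to right, this step is a 1,3-borotropic shift of an allylboron compound.

The answer starts from what each reacting atom carries. In the reactant, B1 bears three carbon groups: two methyl groups and the methylene carbon C8. The two methyl groups stay on boron throughout, so boron bears three carbon groups on both sides of the arrow. C8 bears two hydrogens and is joined to C4. C4 bears one hydrogen and stands in the middle of the chain. C3, at the other end, bears one hydrogen and an aryl group, a phenyl ring with a fluorine meta to C3. The double bond of the reactant is drawn with C8 and the aryl group on the same side.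

In the product, B1 bears the two methyl groups and C3. C3 now carries four different groups: boron, hydrogen, the aryl group and C4. It is drawn as a stereocentre with one defined configuration. C4 and C8 form a vinyl group on C3, with C8 as its methylene end, bearing two hydrogens. Read from left to right, boron leaves a carbon that bears hydrogens alone and arrives at a carbon that bears the aryl group. The two ends of the chain are different, and the two sides of the arrow are two different isomers built from the same atoms.

Counted from the minimum at the reactant end of the path, the energies are electronic, at B3LYP-D3(BJ)/def2-SVP in the gas phase; how far a bond has come is measured by the share made of its change in Wiberg bond order from end to end of the path. The step has a barrier of 16.0 kcal/mol and a reaction energy of +4.6 kcal/mol. The saddle point in numbers: B1-C3 1.84 Å (bond order 0.57) and B1-C8 1.87 Å (bond order 0.54).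

At the saddle point the two forming and breaking bonds have come 53% of their way on the mean; its class, 135 steps computed alike, has a median of 54%, with eight of ten from 49% to 59%: this step lies inside that span. Halved at the median of their reaction energies, +4.5 kcal/mol, these steps show a median of 52% at the saddle points of the less uphill half and of 54% in the other half: 2 points apart, the less uphill half the less far along, but step by step the tie is weak (a correlation of +0.49 between reaction energy and progress; under +0.50): in this class the two halves do not part clearly; this step is of the more uphill half. Three classes computed alike, in the order of their median reaction energies, each with that median and with the median of how far the bonds have come at its saddle points: a 1,3-dipolar cycloaddition of a nitrile ylide to a nitrile, 32 steps: -57.0 kcal/mol, 23%; a cycloreversion of a primary ozonide to a carbonyl oxide and a carbonyl compound, 32 steps: -10.1 kcal/mol, 54%; this step's class, 135 steps: +4.5 kcal/mol, 54%. A next step of this step's class has 5 points to allow for around the class's median: eight of ten or more of its steps keep within that.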